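Read the two reactions as drawn. In `C[C:7](=[O:4])[CH:9](C)[C:8](C)=O>>C/[C:7]([O:4][C:8](C)=O)=[CH:9]\C` the carbon C9 stands between the carbonyl carbons C7 and C8 and carries a methyl group and a hydrogen. In `C[C:7](=[O:4])[C:9](C)(O)[C:8](C)=O>>C/[C:7]([O:4][C:8](C)=O)=[C:9](\C)O` C9 stands between the same two carbonyl carbons and carries a methyl group and a hydroxy group. C7 and C8 each bear a methyl group, and O4 is the carbonyl oxygen on C7.

What has to happen in both? C8-O4 forms and C9-C8 breaks, so the acetyl group of C8 moves from C9 to O4. C9-C7 rises to a double bond and C7-O4 drops to a single bond. The reacting atoms form a ring of four atoms at the transition state. The group that varies therefore sits directly on an atom that loses a bond.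

What should a hydroxy group do at that position? C9 should take on partial negative charge as it parts from C8. The forecaster reasoned that the lone pairs of the hydroxy group would repel this charge. It thought that the pull of the hydroxy oxygen through the bonds would ease the same charge. The hydroxy hydrogen was expected to reach the carbonyl oxygen on C8 and make C8 a readier acceptor for O4. Parting with C8 should also relieve the fully substituted C9 of the hydroxy reactant, while the hydrogen reactant would gain less. The forecaster concluded that these gains would outweigh the repulsion and that the hydroxy member would have the lower barrier. The forecaster guessed a definite size for the gap between the two barriers.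

What follows is electronic energy at ωB97M-V/def2-TZVP on geometries from B3LYP-D3(BJ)/def2-SVP in the gas phase wherever nothing else is named, with each barrier counted from the minimum at the reactant end of the path. As to the order of the two members, the blind forecast that the hydroxy member would have the lower barrier does not hold: the barrier in electronic energy above the minimum at the reactant end of the path at ωB97M-V/def2-TZVP//B3LYP-D3(BJ)/def2-SVP in the gas phase for the hydrogen member, 51.1 kcal/mol, is lower than that for the hydroxy member, 56.9 kcal/mol. The blind forecast of 3.0 kcal/mol for the gap by which the hydroxy member would lie below the other, both barriers taken in electronic energy above the minimum at the reactant end of the path at ωB97M-V/def2-TZVP//B3LYP-D3(BJ)/def2-SVP in the gas phase, came out 8.8 kcal/mol too large. In the calculation, the barrier in electronic energy above the minimum at the reactant end of the path at ωB97M-V/def2-TZVP//B3LYP-D3(BJ)/def2-SVP in the gas phase of the hydroxy member lies 5.8 kcal/mol above that of the hydrogen member.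

What do the two transition states look like? The transition state is central in both members. The hydroxy group stands on C9, and the bond to ask about there is C9-C8. Bond orders are Wiberg bond orders in the IAO basis, at B3LYP-D3(BJ)/def2-SVP. The two members are about the same in the C9-C8 distance and the mean share of their change in bond order that the two forming and breaking bonds have made, all at the transition state.

The forming bond is the next question. C8-O4 at the transition state of the hydroxy member, 1.69 Å, is shorter than that bond at the transition state of the hydrogen member, 1.77 Å.

How evenly do the two bonds change? The synchronicity at the transition state of the hydrogen member, 0.88, is smaller than that at the transition state of the hydroxy member, 0.98.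

Where does each step end? The products are `C/[CH:9]=[C:7](\C)[O:4][C:8](C)=O` and `C[C:8](=O)[O:4]/[C:7](C)=[C:9](/C)O`, each with the acetyl group on O4. For these two ends of the path, the reaction energy in electronic energy between the minima at the two ends of the path at ωB97M-V/def2-TZVP//B3LYP-D3(BJ)/def2-SVP in the gas phase for the hydrogen member, 8.8 kcal/mol, is higher than that for the hydroxy member, 7.1 kcal/mol.

Which way does the C8-O4 distance go with the barrier in this pair?

In this pair the lower barrier in electronic energy above the minimum at the reactant end of the path at ωB97M-V/def2-TZVP//B3LYP-D3(BJ)/def2-SVP in the gas phase goes with the longer C8-O4 distance at the transition state.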